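Start at the far end of `O=S(=O)(Nc1nncs1)c1cc(F)c(O[c:1]2ccc(Cl)[cH:6][c:3]2-[c:7]2[cH:4]cn[n:5]2[CH3:8])cc1F`, compound P: a five-membered ring of carbon, nitrogen and sulfur atoms carries a sulfonamide nitrogen, the sulfonyl group sits on a benzene ring with two fluorines, and an ether oxygen leads from that ring to C1 of a second benzene ring, which has a chlorine on the carbon beside C6 and whose C3 holds a five-membered ring with two adjacent nitrogens through the C7-C3 bond. `CCN1C(=O)CC(C)(C)c2c[c:12]([CH3:16])[c:13](-[c:10]3[c:14](OC(F)(F)F)ccc(/C=C(\C)C(=O)O)[cH:15]3)[cH:9]c21`, compound Q, opens at the ethyl group on a lactam nitrogen; that six-membered ring bears two methyl groups on one carbon and shares an edge with a benzene ring, whose C13 holds a further benzene ring through the C13-C10 bond, and this last ring carries a trifluoromethoxy group at C14 and, on the carbon beside C15, a propenoic acid chain with its own methyl group.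

The step, each time, is the passage of two linked aromatic rings through one plane. Compound P pairs a five-membered ring with a six-membered one at its axis, whereas compound Q pairs two six-membered rings. The origin of the energies and geometries is the neural network potential OrbMol v2. Next to the axis of compound P, N5 bears a methyl group, C4 bears a hydrogen, C1 bears an ether oxygen and C6 bears a hydrogen. Around C13-C10 of compound Q, C14 bears an ether oxygen, C15 bears a hydrogen, C12 bears a methyl group and C9 bears a hydrogen. The four flanking sites hold the same set of groups in both, though the methyl group rides on a ring nitrogen in one and on a ring carbon in the other.

In the flat form of compound P N5 lines up with C6, and C4 with C1, and at the saddle point C12 of compound Q faces C15 and C9 faces C14. Both passages bring the methyl-bearing atom and the oxygen-bearing carbon each against a hydrogen-bearing carbon. The twist of one ring against the other of compound P is about 60° in the form it leaves, 0° at the saddle point and about 55° in the form it reaches. The angle between the two ring planes of compound Q is about 60° in the form it leaves, 3° in the transition state and about 70° in the form it reaches. The potential stands in for ωB97M-V with def2-TZVPD. Where N5 of compound P passes C6, H8···H6 closes to 2.04 Å in the transition state. On the edge where C12 of compound Q faces C15, the closest contact at the transition state is H16···H15 at 1.89 Å.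

Barriers count from the starting minimum, in gas-phase electronic energy. The turn meets a 4.9 kcal/mol barrier for compound P and a barrier of 13.3 kcal/mol for compound Q. One starting conformer of each molecule was followed. The end minus the start of compound P comes to 0.0 kcal/mol, and the two count as level, and end minus start of compound Q is 0.6 kcal/mol, too little to call one the lower. Each molecule has a single computed saddle point here, and more may exist. Set side by side, the two paths carry different rings and groups through the same kind of passage. Compound P passes over a barrier 8.4 kcal/mol lower than that of compound Q. The sulfonamide arm of compound P and the lactam of compound Q stand far from either axis. The molecules differ in more than the groups next to the axis.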